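Start with the groups at the reacting atoms, and read them off `CC(C)(C)[NH2+:6][BH3-:1].C[N:7]=[CH2:9]>>CC(C)(C)[NH:6][BH2:1].C[NH:7][CH3:9]`. As drawn, from left to right, this step is a transfer of two hydrogens from an amine borane to an imine. What sits on the nitrogen of the amine borane `[BH3-:1][NH2+:6]C(C)(C)C`? N6 bears a tert-butyl group, two hydrogens, one of them H6, and a formal plus charge. Its neighbour B1 bears three hydrogens, one of them H1, and a formal minus charge. And the imine `[CH2:9]=[N:7]C`? N7 carries a methyl group and a double bond to C9, a methylene end. Which bonds change? H6-N6 and B1-H1 break, H6-N7 and H1-C9 form, and C9-N7 drops to a single bond. What is new on the right? In `[BH2:1][NH:6]C(C)(C)C`, N6 and B1 have lost their formal charges; in `C[NH:7][CH3:9]`, N7 bears the former H6 and C9 has become a methyl group with the former H1 on it. Barriers from the separated molecules, in electronic energy, in the gas phase, on geometries optimised at B3LYP-D3(BJ)/def2-SVP. From B3LYP-D3(BJ)/def2-SVP to ωB97M-V/def2-TZVP this step's barrier goes from 4.6 kcal/mol to 12.5 kcal/mol: by +7.9 kcal/mol. In its class, 122 steps computed alike, the same change comes to +7.8 kcal/mol in the median and to between +6.9 kcal/mol and +8.8 kcal/mol in eight of ten: this step lies inside that span. The ωB97M-V/def2-TZVP barrier of a next step computed alike is estimated from its B3LYP-D3(BJ)/def2-SVP barrier by adding the class's median, and 1.0 kcal/mol is the allowance: in the class itself that held for eight of ten or more of the steps. Taken as it is, this step's barrier at B3LYP-D3(BJ)/def2-SVP misses the one at ωB97M-V/def2-TZVP by 7.9 kcal/mol; with the median added it reads 12.4 kcal/mol and misses by 0.1 kcal/mol: within the allowance. This step is itself among the 122 steps counted.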